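What changes in this step, atom by atom, and what can I carry from it to a further step of its kind?

Let us take it slowly, and start with the groups at the reacting atoms, read straight off the drawing: `CC(=O)O[CH:2]=[C:6](C)C.C[C:8](=[O:7])[O:9][OH:10]>>CC(=O)O[C@@H:2]1[C:6](C)(C)[O:10]1.C[C:8]([OH:7])=[O:9]`. As drawn, from left to right, this step is an epoxidation of an alkene by a peracid (the Prilezhaev reaction). The molecule on the left is an enol acetate. Its double bond joins C2 and C6; C2 bears one hydrogen and the acetoxy oxygen, and C6 bears two methyl groups. The other molecule is peracetic acid, in which C8 bears a methyl group, a double bond to O7 and a single bond to O9. O9 is bonded to O10, and O10 carries H10.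

On the product side stand an epoxide, with a three-membered ring, and acetic acid. O10 is the ring oxygen: C2-O10 and C6-O10 are new bonds, and C2-C6 drops to a single bond. O10-O9 breaks. H10 passes from O10 to O7: O10-H10 is lost and H10-O7 forms. In the acid, C8-O7 drops to a single bond and O9-C8 rises to a double bond. C2 is drawn as a stereocentre in the epoxide.

Both levels are run on one set of geometries, from B3LYP-D3(BJ)/def2-SVP; each reaction energy is taken between the separate, relaxed molecules of the two sides; the comparison is of electronic energies in the gas phase. For this step the calculation gives a reaction energy of -51.7 kcal/mol at B3LYP-D3(BJ)/def2-SVP and of -49.1 kcal/mol at B3LYP-D3(BJ)/def2-TZVP; that is a shift of +2.6 kcal/mol. For this class (503 counted steps), the median shift is +2.8 kcal/mol, with eight of ten between +2.3 kcal/mol and +3.4 kcal/mol; this step is among those counted and lies inside that span. For a further step in this class, its reaction energy at B3LYP-D3(BJ)/def2-SVP plus 2.8 kcal/mol stands for the one at B3LYP-D3(BJ)/def2-TZVP, allowing 0.6 kcal/mol, that span's farthest reach from its median; the margin tells how well the one level can stand in for the other in this class, not how accurate either is. For this step the rule yields -51.7 kcal/mol plus 2.8 kcal/mol, that is -48.9 kcal/mol, against -49.1 kcal/mol at B3LYP-D3(BJ)/def2-TZVP; 0.2 kcal/mol apart, inside the margin.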